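Student: When a paper quotes a barrier for this rearrangement, how far does that number depend on the level of theory used?

Tutor: Look at the bonds before any number. In `CCO[C:1]([CH2:6][CH2:5][CH:8]=[CH2:4])=[CH2:7]` the bond C4-C7 forms between the two terminal methylene carbons, and the bond C5-C6 breaks in the middle of the chain. Around them the double bonds change places. C4-C8 drops to a single bond while C8-C5 rises to a double bond. On the side that carries the ethoxy group, C1-C7 drops to a single bond while C6-C1 rises to a double bond. Write down what comes out, `CCO[C:1](=[CH2:6])[CH2:7][CH2:4][CH:8]=[CH2:5]`, and strip the labels: it is `C=CCCC(=C)OCC`, the very molecule you began with, with its carbons in new roles.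

At the saddle point the reacting atoms form a ring of six atoms, and its shape is a boat. That saddle point and the minima on both sides of it were optimised at B3LYP-D3(BJ)/def2-SVP in the gas phase. Each of the other levels is a single point on those geometries.

Two questions are open. What does a change of level do to the barrier of this step? And how high is the barrier at each level?

One convention has to stand before any energy: unless something else is named, an energy here is an electronic energy at B3LYP-D3(BJ)/def2-SVP in the gas phase, and a barrier is counted from the reactant at its lowest located minimum.

Take the shifts in turn, starting with the level that keeps the name and changes the basis set. Set against B3LYP-D3(BJ)/def2-SVP, B3LYP-D3(BJ)/def2-TZVP//B3LYP-D3(BJ)/def2-SVP moves the barrier, counted from the reactant at its lowest located minimum, by 0.7 kcal/mol, which counts as about the same, both in electronic energy in the gas phase. Next comes the level with the other name. Set against B3LYP-D3(BJ)/def2-SVP, ωB97X-D/6-311+G(d,p)//B3LYP-D3(BJ)/def2-SVP raises the barrier, counted from the reactant at its lowest located minimum, by 6.1 kcal/mol, both in electronic energy in the gas phase.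

Now the barriers themselves, in the same order of levels. For this boat saddle point, on the geometries optimised at B3LYP-D3(BJ)/def2-SVP, the saddle point's and those of the minima on both sides, the barrier in electronic energy above the reactant at its lowest located minimum in the gas phase comes to 40.9 kcal/mol at B3LYP-D3(BJ)/def2-SVP, 40.2 kcal/mol at B3LYP-D3(BJ)/def2-TZVP and 47.0 kcal/mol at ωB97X-D/6-311+G(d,p).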